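In `CN/[CH:2]=[CH:6]/[CH2:5][CH2:8][NH2:4]>>[NH:4]=[CH2:8].CN[CH2:2][CH:6]=[CH2:5]`, C2-H4 has to be made, while N4-H4 and C8-C5 have to be broken. The bonds that change in this step: a carbon-hydrogen bond forms, a carbon-carbon bond breaks, a hydrogen-nitrogen bond breaks, a carbon-carbon single bond becomes a double bond, a carbon-nitrogen single bond becomes a double bond and a carbon-carbon double bond becomes a single bond; the members of its class, steps that start from one molecule, drawn from two public data sets and recomputed here, share this pattern. The sorting looks at the changing bonds and at which of them share an atom, at nothing beyond in the molecule; the members hold up to 10 non-hydrogen atoms. The reactant `CN/[CH:2]=[CH:6]/[CH2:5][CH2:8][NH2:4]` is an open chain of four carbon atoms, C2, C6, C5 and C8, capped at C8 by the amino nitrogen N4. C2 and C6 are joined by the one carbon-carbon double bond of the molecule; each of them bears one hydrogen, and C2 also carries a methylamino group. C5 and C8 are methylene carbons, and N4 bears two hydrogens, one of which is H4. Atom H4 passes from N4 to C2. The break at C8-C5 divides the chain, and one molecule gives two. In the fragment that holds N4, C8-N4 rises to a double bond: this is `[CH2:8]=[NH:4]`, in which C8 bears two hydrogens and N4 one. In the other fragment, C5-C6 rises to a double bond and C2-C6 drops to a single bond: this is `[CH2:5]=[CH:6][CH2:2]NC`, in which C2 is a methylene carbon holding the former H4 and the methylamino group, and C5 is a methylene end. At the saddle point the reacting atoms form a ring of six atoms. Barriers from the minimum at the reactant end of the path, in electronic energy, in the gas phase, on geometries optimised at B3LYP-D3(BJ)/def2-SVP. -1.5 kcal/mol: by so much this step's barrier moves from B3LYP/def2-SVP, 56.4 kcal/mol, to B3LYP-D3(BJ)/def2-SVP, 54.9 kcal/mol. Eight of ten of the 62 steps of its class computed alike show a move between -1.5 kcal/mol and -0.2 kcal/mol, with a median of -0.8 kcal/mol: this step lies at the lower edge of that span. The rule to carry over to a next step of this class computed alike: barrier at B3LYP/def2-SVP plus the class's median gives the barrier at B3LYP-D3(BJ)/def2-SVP, within 0.7 kcal/mol for eight of ten or more of the steps counted. This step's own barriers, 56.4 kcal/mol at B3LYP/def2-SVP and 54.9 kcal/mol at B3LYP-D3(BJ)/def2-SVP, differ by 1.5 kcal/mol; the class's median added gives a sum of 55.6 kcal/mol, 0.7 kcal/mol away: within the allowance. This step is one of the 62 steps counted.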